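Faced with `C(CCCN)(Oc1cc([c:4](cc1C(C)(C)C)[O-:2])C(C)(C)C)=O.C[CH2:6][Br:7]>>[c:4]1(cc(C(C)(C)C)c(OC(CCCN)=O)cc1C(C)(C)C)[O:2][CH2:6]C.[Br-:7]`, the forecaster thought at once of the charge on O2. In kind, the step is a substitution of halide by an aryloxide. As drawn, O2 stands on the ring carbon C4 and bears the formal negative charge, while C6 is the methylene carbon of the bromoethane and carries Br7. In the drawing O2-C6 forms and C6-Br7 breaks. The ring also holds two tert-butyl groups and an ester group, whose chain ends in an amine.

How strong an attacker is O2? The forecaster reasoned that the charge on O2 would spread into the ring. O2 should then be a weak attacker, and the barrier should be clearly positive.

What would the surroundings add? The forecaster expected the tert-butyl group next to O2 to press on the incoming ethyl group. It reasoned that O2 could lean toward the ring hydrogen side, and that the penalty would be moderate. The methyl group on C6 should add a small further cost. The ester group should withdraw a little electron density, and it should lower the reactivity of O2 a little more.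

Where would the two bonds stand at the saddle point? The forecaster judged that the reaction would release only moderate energy. It reasoned that the transition state would be roughly central. It expected a clear stretch in C6-Br7 from its length in the reactant. It also expected O2-C6 to be long beside its final length.

Now the calculation. The neural network potential OrbMol v2 supplied both energies and geometries. Gas-phase free energy (Grimme's treatment of low modes, at 298 K and 1 atm) is meant, counted from the complex of both partners, save where noted.

How high is the barrier? In the calculation the step has a 13.2 kcal/mol barrier. The blind forecast of 20.0 kcal/mol for the barrier turned out 6.8 kcal/mol too high. The path was followed from one starting conformer.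

What does the saddle point look like in its bonds? GFN2-xTB provided the Wiberg bond orders and the charges. The two bonds at the reacting carbon show O2-C6 with a bond order of 0.32 in the transition state and C6-Br7 with a bond order of 0.53. On the ring side the structure has C4-O2 with a bond order of 1.31. The angle at the reacting carbon comes out with O2-C6-Br7 at 167° at the saddle.

Last, the lengths. The bond to bromine appears in the calculation with C6-Br7 of length 1.98 Å in the path's first minimum, then with C6-Br7 at 2.41 Å at the saddle. The forecast of 2.42 Å for C6-Br7 turned out 0.01 Å too long. On the oxygen side, the optimised structures have an O2-C6 distance of 1.44 Å at the product end of the path and O2-C6 at 2.09 Å in the transition structure. The guess of 2.00 Å for O2-C6 turned out 0.09 Å too short. The potential imitates ωB97M-V with def2-TZVPD.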